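The forecaster could see the structures of the two molecules, the bonds that change, the level and the medium, and could see no number of the calculation. The reaction as drawn is `C[C@H:6](C1CCC1)[OH:7].C1CC1[CH:2]=[O:9]>>C[C:6](C1CCC1)=[O:7].C1CC1[CH2:2][OH:9]`. The step drawn here, read from left to right, is an uncatalysed transfer of two hydrogens from an alcohol to a carbonyl group. Partner A is `C[C@@H:6]([OH:7])C1CCC1`, which bears H7, H6, C6 and O7, and partner B is `[O:9]=[CH:2]C1CC1`, which bears C2 and O9. Partner A carries a methyl group, a cyclobutyl group and H6 on C6, and C6 also bears the hydroxyl group with O7 and H7. Partner B carries a cyclopropyl group on C2, the carbon of the carbonyl group with O9. In the step H6-C6 and O7-H7 break, while H6-C2 and H7-O9 form; C6-O7 rises to a double bond and C2-O9 drops to a single bond.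

The forecaster reasoned that the neutral hydroxyl group itself would have to deliver the proton, with no metal or acid to assist. The forecaster thought the carbonyl oxygen would be only a mild base. The forecaster argued that the double shift should be hard in the gas phase because the hydride would leave a carbon only partly turned into a carbonyl and would arrive at a carbon whose oxygen had not yet taken the proton. It reasoned that joining two molecules should add an entropy cost to the free energy barrier. It expected the groups on C6 and C2 to shift the transition state only a little from the middle. The forecaster pictured both hydrogens about midway. It expected H7 to sit nearly equidistant between O7 and O9, with O7-H7 only slightly stretched beyond H7-O9. The forecaster concluded that the transition state would be central and that the barrier in free energy would carry both costs.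

For the calculation, the level is ωB97M-V/def2-TZVP//B3LYP-D3(BJ)/def2-SVP in the gas phase, the energies are given in free energy (low modes after Grimme, 1 M) and a barrier is counted from the separated molecules, unless something else is named. The hydroxyl group of the alcohol starts with O7-H7 at 0.97 Å at the reactant end of the path, and the optimised saddle point has O7-H7 at 1.19 Å at the transition state. The forecast of 1.22 Å for O7-H7 came out 0.03 Å too long, which counts as a hit. The product alcohol ends with H7-O9 at 0.98 Å at the product end of the path, and the saddle point has H7-O9 at 1.19 Å at the transition state. Here the forecast of 1.20 Å for H7-O9 came out 0.01 Å too long, which counts as a hit. The other hydrogen, H6, starts at H6-C6 at 1.11 Å at the reactant end of the path and ends at H6-C2 at 1.11 Å at the product end of the path. Between those ends, the saddle point holds it with H6-C6 at 1.35 Å at the transition state and H6-C2 at 1.33 Å.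

The lengths give way to electronic measures: by bond order is meant the Wiberg bond order in the IAO basis, by charge the IAO charge, at B3LYP-D3(BJ)/def2-SVP. For the two bonds that break, the bond order of H6-C6 at the transition state, 0.45, and that of O7-H7, 0.44, are about the same. For the two that form, the bond order of H6-C2 at the transition state, 0.48, and that of H7-O9, 0.43, are about the same. The two carbon-oxygen bonds show a C6-O7 bond order of 1.28 at the transition state and a C2-O9 bond order of 1.30. How far have the bonds come at the saddle point? The four forming and breaking bonds have made 51% of their change in bond order on average, with a synchronicity of 0.99 at the transition state. Along the path the bonds change in one stage. The blind forecast that the transition state would be central holds: the saddle point is central.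

Charge moves between the molecules as well: partner A has given up 0.22 e of charge at the transition state, and partner B has taken up 0.22 e of charge at the transition state. The energy of the saddle point can be split into the cost of deforming each partner and the attraction between them. The 46.7 kcal/mol of electronic energy to distort partner A, the 16.8 kcal/mol of electronic energy to distort partner B and the electronic interaction energy of -44.0 kcal/mol between them add up to the barrier of 19.5 kcal/mol in electronic energy above the separated molecules at B3LYP-D3(BJ)/def2-SVP in the gas phase. Across the whole step, the calculation gives a reaction energy that comes to -2.1 kcal/mol between the separate, relaxed molecules of the two sides, in free energy (low modes after Grimme, 1 M) at ωB97M-V/def2-TZVP//B3LYP-D3(BJ)/def2-SVP in the gas phase. What remains is the height of the climb. Level after level on the same structures (the saddle point and the minima on both sides, from B3LYP-D3(BJ)/def2-SVP), the barrier in free energy (low modes after Grimme, 1 M) above the separated molecules in the gas phase reads 27.9 kcal/mol at B3LYP-D3(BJ)/def2-SVP, 36.6 kcal/mol at B3LYP/6-31G(d), 25.6 kcal/mol at PBE0-D3(BJ)/def2-SVP, 34.2 kcal/mol at ωB97X-D/6-311+G(d,p) and 35.8 kcal/mol at ωB97M-V/def2-TZVP. The blind forecast of 40.0 kcal/mol for the barrier in free energy (low modes after Grimme, 1 M) above the separated molecules at ωB97M-V/def2-TZVP//B3LYP-D3(BJ)/def2-SVP in the gas phase came out 4.2 kcal/mol too high.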